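Question: for the addition of `C=CC[N+:3](=[CH2:7])[O-:6]` to `[CH:5]#[C:9]C(C)=O`, follow the bond changes along the computed path and say where the transition state lies, in which order the two new bonds close, and how high the barrier is.

Answer. The reacting atoms form a ring of five: C7, N3 and O6 come from the first molecule, C5 and C9 from the second. With the labels in place the reaction is `C=CC[N+:3](=[CH2:7])[O-:6].CC(=O)[C:9]#[CH:5]>>C=CC[N:3]1[CH2:7][CH:5]=[C:9](C(C)=O)[O:6]1`. In the first reactant N3 carries a formal positive charge, a double bond to the methylene carbon C7, a single bond to the negatively charged O6, and the allyl group. In the second reactant C5 is the terminal carbon of the triple bond and bears a hydrogen, while C9 is the inner carbon and bears the acetyl group.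

Two bonds form. C7-C5 is a new bond between the two carbon ends, and O6-C9 is a new bond between the oxygen and the carbon that bears the acetyl group. C7-N3 drops to a single bond. C5-C9 goes from a triple bond to a double bond. In the product `C=CCN1CC=C(C(C)=O)O1` the formal charges are gone, the allyl group still stands on the nitrogen, and the acetyl group stands on the ring carbon next to the oxygen.

Three things are open. Where on the path does the transition state lie? Do the two new bonds close together or one after the other? How high is the climb?

Two conventions come before any number. For the energies, the level is B3LYP-D3(BJ)/def2-SVP in the gas phase and the energies are given in electronic energy, unless something else is named; a barrier is counted from the complex of the two partners. For the bonds, the bond orders are of Wiberg's kind, in the IAO basis.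

Start at the reactant end of the path and look at the two gaps that have to close, the one between the carbon ends and the one between oxygen and carbon. 1% into the stretch of the path in which the bonds change, the electronic energy at B3LYP-D3(BJ)/def2-SVP in the gas phase stands at 3.6 kcal/mol above the complex of the two partners; C7-C5 is 2.58 Å long (bond order 0.09), O6-C9 is 2.57 Å long (0.05).

The next thing to settle is the place of the saddle point. In the calculation, the transition state lies at 31% of the stretch of the path in which the bonds change. By the same measure, judged by how far the bond changes have come, the transition state is early.

Now move on past the saddle point, to the middle of the stretch, and look again at the same two contacts, at their lengths and at their bond orders side by side. 49% into the stretch of the path in which the bonds change, the electronic energy at B3LYP-D3(BJ)/def2-SVP in the gas phase stands at 4.4 kcal/mol above the complex of the two partners; C7-C5 is 1.73 Å long (bond order 0.76), O6-C9 is 2.24 Å long (0.35).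

What does this say about the sequence of the two new bonds? The computed bond orders settle it: along the path O6-C9 lags behind C7-C5. Is there any stop on the way, an intermediate between the closing of one bond and that of the other? As to the form of the profile, the path runs in one stage.

There remains the height of the climb. At the top of the path stands a 9.9 kcal/mol barrier in electronic energy above the complex of the two partners at B3LYP-D3(BJ)/def2-SVP in the gas phase. A single-point energy on the same geometries yields a 14.6 kcal/mol barrier in electronic energy above the complex of the two partners at ωB97M-V/def2-TZVP//B3LYP-D3(BJ)/def2-SVP in the gas phase.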